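`CO[C@H:9]1[CH:2]=[C:6](C=O)[C:7]1=O>>CO/[CH:9]=[CH:2]\[C:6](C=O)=[C:7]=O`

`COC(=O)O[C:6]1=[CH:2][C@@H:9](OC)[C:7]1=O>>COC(=O)O[C:6](/[CH:2]=[CH:9]\OC)=[C:7]=O`

As drawn, from left to right, either reaction is an electrocyclic ring opening of a cyclobutenone to a vinylketene.

What stays the same in the formyl member and the methoxycarbonyloxy member is the ring and its reacting atoms. Each reactant has a four-membered carbon ring of C2, C6, C7 and C9, with a double bond at C6-C2. C7 is the carbonyl carbon, C2 carries a hydrogen, and C9 is a saturated stereocentre carrying a methoxy group and a hydrogen. In both reactions the bond C7-C9 breaks and no new bond forms between separate atoms, so the ring opens there. C7-C6 rises to a double bond, C2-C9 rises to a double bond, and C6-C2 drops to a single bond. The one group that is changed stands on C6: a formyl group, bound through its carbon, in the formyl member, and a methoxycarbonyloxy group, bound through an oxygen, in the methoxycarbonyloxy member. C6 is directly bonded to C7, one end of the breaking bond, and it stays bonded to both of its ring neighbours. Each product is an open chain: a ketene spanning C6 and C7, with the group on C6, and a double bond at C2-C9 with the methoxy group on C9.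

Both members' barriers are counted from the reactant at its lowest located minimum; the numbers compared are electronic energies at B3LYP-D3(BJ)/def2-SVP; no structure is optimised anew in the solvent model: the geometries are the gas-phase ones; a gap is called only where it is larger than 1.0 kcal/mol. In the gas phase the barrier is 28.5 kcal/mol for the formyl member and 35.1 kcal/mol for the methoxycarbonyloxy member: the two lie 6.6 kcal/mol apart, and the formyl member has the lower barrier. The formyl member's barrier stands at 28.6 kcal/mol and the methoxycarbonyloxy member's at 35.5 kcal/mol in a conductor-like polarizable continuum model of toluene; between the two lies a gap of 6.9 kcal/mol, the formyl member being the lower. The formyl member's barrier moves by +0.1 kcal/mol from the gas phase to the conductor-like model of toluene, the methoxycarbonyloxy member's by +0.4 kcal/mol; the gap, the methoxycarbonyloxy member's barrier less the formyl member's, goes from +6.6 kcal/mol to +6.9 kcal/mol: a move of 0.3 kcal/mol. For the 350 pairs counted in this class, which 307 reactions make up, a barrier's move has a median size of 0.8 kcal/mol, a gap's move one of 0.2 kcal/mol, and eight of ten gaps move by no more than 0.4 kcal/mol; counted over the 237 pairs whose gap is called in the gas phase: the same order in the conductor-like model of toluene in 224, the other order in none, too close to call in 13; this pair is one of those counted. When a further pair of the class is taken up, the gap in the conductor-like model of toluene is usually found within 0.4 kcal/mol of the gap in the gas phase; a single barrier is another matter: its median move, 0.8 kcal/mol, is at least twice the gap's, 0.2 kcal/mol; these numbers are on the change of medium alone, not on how true the continuum model is. The gap of this pair moves by 0.3 kcal/mol, which lies within the 0.4 kcal/mol that covers eight cases of ten; and the order stands: the lower barrier is the formyl member's in the gas phase and in the conductor-like model of toluene.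

How often such an estimate holds was counted on some computed cases of the class; for further cases it may hold less often.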